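`C[C@@H:8]([OH:9])[C@@H:7](N)[CH2:1]O`

Let us begin with what stands on the board. C8 carries a methyl group and the hydroxyl oxygen O9, and its neighbour C7 carries an amino group and the hydroxymethyl carbon C1. The reaction we are looking at is `C[C@@H:8]([OH:9])[C@@H:7](N)[CH2:1]O>>C[C@H:8]([CH2:1]O)[C@H:7](N)[OH:9]`. We compare the two sides of the arrow. On the right, C7 holds the amino nitrogen and O9, while C8 holds the methyl group and C1. Reading the bonds off, C7-C1 breaks and C8-O9 breaks, while C8-C1 forms and C7-O9 forms. The hydroxymethyl group and the hydroxyl group trade places, and the reacting atoms C1, C7, C8 and O9 form a ring of four atoms at the transition state.

What would we say from the drawing alone? From the structures one would expect no leaving group to depart and no ion pair to form. The forecaster reasoned that two sigma bonds would have to stretch at once, and it thought that neither migrating group would bridge well. The forecaster reasoned that the lone pairs on O9 would let C8-O9 loosen first, and that C7-O9 would become real only later. With the two halves staggered, the path would run in two stages around one saddle. The forecaster judged the two ends to be close in energy, and it concluded that the transition state would lie near the middle of the path.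

Now we turn to the calculation. For all that comes next, unless something else is named, an energy here is an electronic energy at B3LYP-D3(BJ)/def2-SVP in the gas phase, and a barrier is counted from the minimum at the reactant end of the path. We also fix one convention: the bond orders are of Wiberg's kind, in the IAO basis.

Where does the transition state lie? The transition state lies at 47% of the stretch of the path in which the bonds change. For its character, the blind forecast that the transition state would be central holds: the four forming and breaking bonds have made 49% of their change in bond order at the transition state, on average: by that measure (under 40% early, over 60% late) it is central; where it lies on the way, in per cent of the stretch, is another measure.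

How high is that saddle? The calculation gives a barrier in electronic energy above the minimum at the reactant end of the path at ωB97M-V/def2-TZVP//B3LYP-D3(BJ)/def2-SVP in the gas phase that comes to 97.9 kcal/mol. Right beside it stands a barrier in electronic energy above the minimum at the reactant end of the path at B3LYP-D3(BJ)/def2-SVP in the gas phase that comes to 94.0 kcal/mol. The blind forecast of 62.0 kcal/mol for the barrier in electronic energy above the minimum at the reactant end of the path at B3LYP-D3(BJ)/def2-SVP in the gas phase lies 32.0 kcal/mol under the calculated value.

Take C7-C1 and C8-O9 as the bonds to watch: 51% into the stretch of the path in which the bonds change, the electronic energy at B3LYP-D3(BJ)/def2-SVP in the gas phase stands at 93.3 kcal/mol above the minimum at the reactant end of the path; C8-C1 is 2.18 Å long (bond order 0.39), C7-O9 is 2.17 Å long (0.25), C7-C1 is 2.28 Å long (0.21), C8-O9 is 2.14 Å long (0.20).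

How do the two bonds at O9 stand in sequence? The blind forecast that C8-O9 would change before C7-O9 along the path holds: along the path C7-O9 lags behind C8-O9. In numbers, C8-O9 reaches half of its change at 36% of the stretch of the path in which the bonds change, and C7-O9 reaches half of its change at 65% of that stretch. At C1, along the path C8-C1 lags behind C7-C1. The two marks there are these: C7-C1 reaches half of its change at 36% of the stretch of the path in which the bonds change, and C8-C1 reaches half of its change at 56% of that stretch. As to the shape of the whole path, the blind forecast that the path would run in two stages does not hold: the path runs in one stage.

Then we turn to C8-C1 and C7-O9: 97% into the stretch of the path in which the bonds change, the electronic energy at B3LYP-D3(BJ)/def2-SVP in the gas phase stands at 24.6 kcal/mol above the minimum at the reactant end of the path; C8-C1 is 1.69 Å long (bond order 0.92), C7-O9 is 1.76 Å long (0.78), C7-C1 is 2.49 Å long (0.01), C8-O9 is 2.44 Å long (0.01).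

At 97% of that stretch the path is not yet at its end: the energy there lies 30.6 kcal/mol above the minimum at the product end of the path. The whole path carries a -6.0 kcal/mol reaction energy in electronic energy between the minima at the two ends of the path at B3LYP-D3(BJ)/def2-SVP in the gas phase. At this level the reaction runs further downhill than the forecast of two ends close in energy would suggest.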